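Look at the reactant with me, `C[C:9]1=[CH:3][CH:5]=[C:8]([NH2:7])[CH2:2]O1`, and read off what sits where. You have a six-membered ring that holds one oxygen. C9 carries a methyl group and is bonded to the ring oxygen. C8 carries the amino group with N7. C2 is a methylene carbon that stands between C8 and the oxygen. C3 and C5 each bear one hydrogen and link C9 to C8.

Now the product, `C[C:9]1(/[CH:3]=[CH:5]\[C-:8]=[NH2+:7])O[CH2:2]1`. What has happened to the ring? C2-C8 breaks, and C2-C9 forms. C2 keeps its oxygen and C9 keeps it too, so a three-membered ring of C2, C9 and the oxygen closes. The rest hangs on C9 as a chain. Follow the drawn bonds along that chain: C9-C3 drops to a single bond, C3-C5 rises to a double bond, C8-C5 drops to a single bond, and C8-N7 rises to a double bond. The drawing puts a negative formal charge on C8 and a positive one on N7. At the saddle point the reacting atoms form a ring of five atoms.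

The saddle point and the minima on both sides were optimised at B3LYP-D3(BJ)/def2-SVP, and every other level is a single point on those geometries. Before any number, the convention: energies are given in electronic energy at B3LYP-D3(BJ)/def2-SVP in the gas phase, unless something else is named, and a barrier is counted from the minimum at the reactant end of the path.

How high is the barrier of this step, and how much does the number move when the level changes? As the calculation gives it, with the saddle point and the minima on both sides kept as optimised at B3LYP-D3(BJ)/def2-SVP, the barrier in electronic energy above the minimum at the reactant end of the path in the gas phase comes to 94.1 kcal/mol at B3LYP-D3(BJ)/def2-SVP, 93.9 kcal/mol at B3LYP/def2-SVP, 95.1 kcal/mol at M06-2X/def2-TZVP and 94.6 kcal/mol at ωB97M-V/def2-TZVP.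

And the reaction energies? On the geometry's own level the calculation gives a reaction energy in electronic energy between the minima at the two ends of the path at B3LYP-D3(BJ)/def2-SVP in the gas phase that comes to 63.1 kcal/mol. Next the calculation gives a reaction energy in electronic energy between the minima at the two ends of the path at B3LYP/def2-SVP//B3LYP-D3(BJ)/def2-SVP in the gas phase that comes to 62.1 kcal/mol. Then comes a reaction energy in electronic energy between the minima at the two ends of the path at M06-2X/def2-TZVP//B3LYP-D3(BJ)/def2-SVP in the gas phase that comes to 60.1 kcal/mol. The remaining level gives a reaction energy in electronic energy between the minima at the two ends of the path at ωB97M-V/def2-TZVP//B3LYP-D3(BJ)/def2-SVP in the gas phase that comes to 59.1 kcal/mol.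

Now you can ask about the shifts of the barrier against the geometry's own level, in the same order of levels. By the calculation, in electronic energy in the gas phase, the change from B3LYP-D3(BJ)/def2-SVP to B3LYP/def2-SVP//B3LYP-D3(BJ)/def2-SVP moves the barrier, counted from the minimum at the reactant end of the path, by 0.3 kcal/mol, which counts as about the same. And likewise, in electronic energy in the gas phase, the change from B3LYP-D3(BJ)/def2-SVP to ωB97M-V/def2-TZVP//B3LYP-D3(BJ)/def2-SVP moves the barrier, counted from the minimum at the reactant end of the path, by 0.5 kcal/mol, which counts as about the same.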